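`COC(=O)C[C:5]#[N+:8][N-:2][C:6](OC)=[O:7]`

The bond to make is C5-O7, in `COC(=O)C[C:5]#[N+:8][N-:2][C:6](OC)=[O:7]>>COC(=O)C[c:5]1[n:8][n:2][c:6](OC)[o:7]1`. The drawing shows no bond that breaks outright. As drawn, from left to right, this step is a ring closure of an N-acyl nitrile imine to a 1,3,4-oxadiazole. The ring closes through the carbonyl oxygen of the alkoxycarbonyl group on nitrogen, not through that group's alkoxy oxygen.

Reading the left side: C5 carries the methylene that leads to the ester group, and it is triply bonded to N8, which bears the formal plus charge. N2 bears the formal minus charge and is joined to N8 and to C6. C6 holds the methoxy group and the double bond to O7. The right side holds a five-membered ring. C5-N8 is drawn triple on the left, C6-O7 double and N2-C6 single; all three are ring bonds on the right.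

For the bonding numbers, the charges are IAO charges and the bond orders are of Wiberg's kind, in the IAO basis, at B3LYP-D3(BJ)/def2-SVP. How far apart are C5 and O7 at the saddle point? How much of the new bond exists there, and where do the three drawn ring bonds stand? What happens to the charges on the two joining atoms? How high is the climb, and where does the step end?

The path has a single stage. The optimised saddle structure has C5-O7 measuring 2.25 Å at the transition state, and the ring ends up with C5-O7 measuring 1.37 Å at the product end of the path. For the new bond, the calculation finds a bond order of 0.22 for C5-O7 at the transition state, and C5-O7 has made 18% of its change in bond order. Around it, the same structure carries a bond order of 2.23 for C5-N8, a bond order of 1.56 for C6-O7 and a bond order of 1.18 for N2-C6. As for the position on the path, the saddle point is early.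

Now the charges on the joining atoms. The reactant has C5 with a charge of 0.09 e at the reactant end of the path and O7 with a charge of -0.51 e. The saddle point has C5 with a charge of 0.19 e at the transition state and O7 with a charge of -0.48 e.

Next, the height of the step; here energies are given in electronic energy at ωB97M-V/def2-TZVP//B3LYP-D3(BJ)/def2-SVP in the gas phase and a barrier is counted from the minimum at the reactant end of the path, unless something else is named. Reaching the saddle point costs a barrier of 5.7 kcal/mol above the minimum at the reactant end of the path, in electronic energy at ωB97M-V/def2-TZVP//B3LYP-D3(BJ)/def2-SVP in the gas phase. The step closes with a reaction energy that comes to -35.7 kcal/mol between the minima at the two ends of the path, in electronic energy at ωB97M-V/def2-TZVP//B3LYP-D3(BJ)/def2-SVP in the gas phase.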